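The structure is `n1c[c:5]([NH:7][C:2]([CH2:8][CH2:4]c2c(c(cc(c2Cl)O)O)C(OC)=O)=[O:6])[cH:3]nc1`. Starting from the methyl ester on the benzene ring, the walk passes the two hydroxyl groups and the chlorine, reaches the ring carbon that carries C4, and follows the chain C4-C8 to the carbonyl carbon C2. C2 bears O6 and is bonded to N7, which carries H7 and, through C5, the pyrimidine ring. The moving part is C2-N7. The step is a rotation around the carbon-nitrogen bond in an N-aryl amide. The side of O6 is held by C5 in the form it leaves and by H7 in the form it reaches.

The forecaster read the start as the ordinary secondary amide, with C5 on the oxygen side and H7 pointing away from O6, and saw a weak contact between the hydrogen on C3 and O6, one strengthened by the electron-poor pyrimidine ring. The forecaster judged that the end form gave up that contact and took on steric strain, with the ring beside the C8 methylene and forced out of the amide plane, and placed it above the start. The chlorinated aryl chain seemed flexible enough to move away, although a chance contact with it could shift that estimate. For the barrier, the forecaster reasoned that rotation had to break the partial double bond that the nitrogen lone pair builds by delocalising into the carbonyl. The aryl group competed for that lone pair and the electron-withdrawing diazine weakened its donation, so less resonance was lost on twisting and the barrier was put below that of a simple alkyl amide. At the saddle the forecaster pictured a pyramidal nitrogen with its lone pair perpendicular to the carbonyl pi system, and C2-N7 stretched toward a single bond.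

The origin of both geometries and energies is OrbMol v2 (a neural network potential). C2-N7 goes from 1.37 Å through 1.45 Å at the saddle to 1.38 Å. At the saddle point the sum of the three bond angles at N7 comes to about 340°; it is 360° in the form it leaves and 360° in the form it reaches. Just one of the two ways over the top was computed. At the transition state the torsion O6-C2-N7-H7 comes to 65°; it is about 180° in the form it leaves and about 5° in the form it reaches. The dihedral angle O6-C2-N7-C5 runs from about 5° through -64° at the saddle point to about -175°. At the saddle point C5 and H7 straddle the carbonyl plane and lean toward O6. A turn about C8-C2 comes with the motion: at the transition state the dihedral angle C4-C8-C2-O6 comes to -2°; it is about -65° in the form it leaves and about 75° in the form it reaches. A turn about N7-C5 comes with the motion: the tilt about N7-C5, counted from flat, goes from about 15° in the form it leaves to about 25° at the transition state and to about 40° in the form it reaches.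

The zero is the first minimum, with gas-phase electronic energy, save where noted. The step costs an 18.1 kcal/mol barrier in electronic energy. One initial conformer stands behind the barrier. The profile also holds a barrier of 13.1 kcal/mol in electronic energy for the way back. The same saddle point carries 17.2 kcal/mol as the free energy of activation at 298 K (low modes after Grimme). The end lies 5.0 kcal/mol above the start in electronic energy. The free energy of the step at 298 K comes to 5.3 kcal/mol. The potential was fitted to ωB97M-V/def2-TZVPD.

Set against the forecast, the numbers read as follows. The guess for the barrier in electronic energy, 15.0 kcal/mol, came out 3.1 kcal/mol too low. The guess for the end minus the start in electronic energy, 3.0 kcal/mol, came out 2.0 kcal/mol too low. For the axis at the saddle point the guess stood at 1.43 Å, 0.02 Å too short.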